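Reading the drawn structures: both reactants, `CC(C)(C)[C@:7]1(C)[CH:3]=[CH:1][O:2]1` and `COc1cccc([C@@:7]2(C)[CH:3]=[CH:1][O:2]2)c1`, contain a four-membered ring with one oxygen. Going round it, the atoms are O2, C1, C3 and C7, with a double bond between C1 and C3. C7 carries a methyl group and the group that varies: tert-butyl in one member, 3-methoxyphenyl in the other. O2-C7 breaks, and the ring opens to a chain that ends in an aldehyde. O2-C1 rises to a double bond, C3-C7 rises to a double bond, and C1-C3 drops to a single bond. So the varied group sits directly on an atom that gives up a bond, and everything else in the pair is identical.

The forecaster reasoned that O2 would take up electron density during the stretch of O2-C7 and that C7 would develop partial positive character. An aryl ring on C7 should delocalize that charge and should start conjugating with the growing pi system. The forecaster assumed that the 3-methoxyphenyl ring would act as a plain phenyl. A tert-butyl group would offer only weaker donation and would bring no pi system. The forecaster expected the 3-methoxyphenyl member to have the lower barrier. The forecaster guessed a size for the gap as well.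

Energies are given in electronic energy at ωB97M-V/def2-TZVP//B3LYP-D3(BJ)/def2-SVP in the gas phase, unless something else is named, and a barrier is counted from the reactant at its lowest located minimum. On the ranking of the two members, the blind forecast that the 3-methoxyphenyl member would have the lower barrier holds: the barrier in electronic energy above the reactant at its lowest located minimum at ωB97M-V/def2-TZVP//B3LYP-D3(BJ)/def2-SVP in the gas phase for the 3-methoxyphenyl member, 24.7 kcal/mol, is lower than that for the tert-butyl member, 27.5 kcal/mol. The blind forecast of 3.0 kcal/mol for the gap by which the 3-methoxyphenyl member would lie below the other, both barriers taken in electronic energy above the reactant at its lowest located minimum at ωB97M-V/def2-TZVP//B3LYP-D3(BJ)/def2-SVP in the gas phase, came out 0.2 kcal/mol too large, which counts as a hit.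

With the 3-methoxyphenyl group in place of the tert-butyl group on C7, the barrier in electronic energy above the reactant at its lowest located minimum at ωB97M-V/def2-TZVP//B3LYP-D3(BJ)/def2-SVP in the gas phase of the 3-methoxyphenyl member lies 2.8 kcal/mol below that of the tert-butyl member.

Now the two transition states. For the notes that follow, by bond order is meant the Wiberg bond order in the IAO basis, at B3LYP-D3(BJ)/def2-SVP. Start with O2-C7, the bond on the carbon that carries the change. The optimised structures have O2-C7 measuring 2.10 Å at the transition state of the tert-butyl member and O2-C7 measuring 2.07 Å at the transition state of the 3-methoxyphenyl member. How far has that bond come in each? The share of its change in bond order that O2-C7 has made at the transition state of the tert-butyl member, 59%, and that at the transition state of the 3-methoxyphenyl member, 57%, are about the same. And the place of each saddle point along the path? The transition state is central in both members.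

Where does each step end? The reaction energy in electronic energy between the separate, relaxed molecules of the two sides at ωB97M-V/def2-TZVP//B3LYP-D3(BJ)/def2-SVP in the gas phase for the tert-butyl member, -21.0 kcal/mol, is higher than that for the 3-methoxyphenyl member, -23.0 kcal/mol.

The last thing to set beside all this is the pair of barriers from the geometry's own level, where the barrier in electronic energy above the reactant at its lowest located minimum at B3LYP-D3(BJ)/def2-SVP in the gas phase for the 3-methoxyphenyl member, 20.1 kcal/mol, is lower than that for the tert-butyl member, 23.9 kcal/mol.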